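`C[C:10]#[N+:3][C-:9](c1ccc(F)cc1)[CH:1]=[C:2](C)[CH3:8]`

Two methyl groups sit on C2, a methyl group sits on C10, and a para-fluorophenyl group sits on C9, next to the vinyl carbon C1: `C[C:10]#[N+:3][C-:9](c1ccc(F)cc1)[CH:1]=[C:2](C)[CH3:8]>>C/[CH:10]=[N:3]/[C:9](c1ccc(F)cc1)=[CH:1]\[C:2](C)=[CH2:8]`. As drawn, from left to right, this step is a [1,6] shift of hydrogen from a methyl group, cis to the dipole on the far carbon of the vinyl group, to the nitrile carbon of a C-vinyl nitrile ylide, giving a 2-azatriene. In the ylide, C10 is bonded to its methyl group and, by a triple bond, to N3, which carries the formal plus charge. N3 is joined by a single bond to C9, which carries the formal minus charge and bears the para-fluorophenyl ring as well as C1. C1 bears one hydrogen and is double-bonded to C2. One of the two methyl groups on C2 has C8 as its carbon, and one of the three hydrogens on C8 is H8. The chain from C8 through C2, C1, C9 and N3 to C10 counts six atoms, and H8 passes from one end of that chain to the other. H8-C8 breaks and H8-C10 forms in the same step. C8-C2 rises to a double bond, C1-C9 rises to a double bond, and C2-C1 drops to a single bond. The product is neutral: C8 is now a methylene end, and C10 bears the former H8 beside its methyl group and has a double bond to N3 in place of the triple bond. Electronic energies in the gas phase, barriers from the reactant at its lowest located minimum; both levels on geometries from B3LYP-D3(BJ)/def2-SVP. This step's barrier is 11.3 kcal/mol at B3LYP/def2-SVP and 10.8 kcal/mol at B3LYP-D3(BJ)/def2-SVP: it moves by -0.5 kcal/mol. Of its class 166 steps are computed alike: for them that move has a median of -1.9 kcal/mol, and eight of ten lie between -3.2 kcal/mol and -0.7 kcal/mol: this step lies over the upper end of that span. What carries over to a next step computed alike is the barrier at B3LYP/def2-SVP plus the class's median, with an allowance of 1.3 kcal/mol, as an estimate of the barrier at B3LYP-D3(BJ)/def2-SVP: in the class itself that held for eight of ten or more of the steps. By themselves this step's two barriers differ by 0.5 kcal/mol; after the median is added the sum, 9.4 kcal/mol, stands 1.4 kcal/mol away, outside the allowance; on this step the median added makes the miss larger, not smaller. This step is one of the 166 steps counted.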